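Study notes on one fragmentation, kept so I can rerun it in my head later. The forecaster saw the structures, the list of changing bonds, the level and the medium. It saw no energy, no distance and no bond order from the calculation. I start from the same place, with the drawing.

The step as drawn: `C/[C:8]([C:9]#N)=[N:5]/[NH:3]O>>C[C:8]#[N:5].N#[C:9][NH:3]O`.

Left side: C8 carries a methyl group and the cyano carbon C9, and C8 is double-bonded to N5. N5 is joined to N3, and N3 carries the hydroxyl oxygen and one hydrogen. Right side: two molecules. C8 and N5 stay joined, with the methyl group still on C8. C9 keeps its nitrile nitrogen and now sits on N3, which still has its hydroxyl group. The cyano group has moved from carbon to nitrogen. N3-C9 forms, while C8-C9 and N3-N5 break. C8-N5 is drawn double on the left and triple on the right. The atoms C8, C9, N3 and N5 make up a ring of four atoms at the transition state.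

The forecaster reasoned that the cyano group can bridge two centres through its carbon. It thought a nearly symmetric bridge of C9 between C8 and N3 should be the lowest-energy way across. The forecaster pictured C9 roughly midway between its two partners, with C8-C9 and N3-C9 stretched to a like length. The forecaster argued that two strong sigma bonds break while only one sigma bond and one pi bond form, though it was mistaken to call both breaking bonds strong, since an N-N sigma bond is comparatively weak. It judged the four-centre geometry thermally disfavoured, and it concluded that this count should set the barrier. The forecaster assumed that bond breaking and bond making balance in the bridged arrangement, so it reasoned that the transition state should be central.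

Energies next, and the convention for them: energies are given in electronic energy at ωB97M-V/def2-TZVP//B3LYP-D3(BJ)/def2-SVP in the gas phase, unless something else is named, and a barrier is counted from the minimum at the reactant end of the path. Across the full step the calculation has a reaction energy of -9.5 kcal/mol in electronic energy between the minima at the two ends of the path at ωB97M-V/def2-TZVP//B3LYP-D3(BJ)/def2-SVP in the gas phase. Now the climb itself. The barrier in electronic energy above the minimum at the reactant end of the path in the gas phase, always with the saddle point and the minima on both sides as optimised at B3LYP-D3(BJ)/def2-SVP, comes to 64.8 kcal/mol at B3LYP-D3(BJ)/def2-SVP, 71.9 kcal/mol at M06-2X/def2-TZVP and 69.5 kcal/mol at ωB97M-V/def2-TZVP. The blind forecast of 42.0 kcal/mol for the barrier in electronic energy above the minimum at the reactant end of the path at ωB97M-V/def2-TZVP//B3LYP-D3(BJ)/def2-SVP in the gas phase lies 27.5 kcal/mol under the calculated value.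

On to the shape of the crossing. The path runs in one stage, and the saddle point has a single imaginary frequency of 319i cm-1.

The departing bond C8-C9 shows a C8-C9 distance of 1.45 Å at the reactant end of the path and a C8-C9 distance of 1.56 Å at the transition state. The forecast of 1.92 Å for C8-C9 is 0.36 Å longer than the calculated value.

The new bond N3-C9 settles at an N3-C9 distance of 1.34 Å at the product end of the path, and the optimised saddle point has an N3-C9 distance of 1.60 Å at the transition state. The forecast of 1.88 Å for N3-C9 is 0.28 Å longer than the calculated value.

Then the link between the two nitrogens: N3-N5 shows an N3-N5 distance of 1.33 Å at the reactant end of the path and an N3-N5 distance of 2.00 Å at the transition state. Of the stretching of the three forming and breaking bonds in the imaginary mode, N3-N5 makes up 55%.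

For what the electrons are doing, a note on terms: the charges are IAO charges and the bond orders are of Wiberg's kind, in the IAO basis, at B3LYP-D3(BJ)/def2-SVP. C8 has a charge of 0.06 e on C8 at the reactant end of the path and a charge of 0.13 e on C8 at the transition state. N5 has a charge of -0.15 e on N5 at the reactant end of the path and a charge of -0.22 e on N5 at the transition state.

The bonds in play at the saddle point show an N3-C9 bond order of 0.70, a C8-C9 bond order of 0.82 and an N3-N5 bond order of 0.53. Alongside them stands a C8-N5 bond order of 2.01. Bond by bond, N3-C9 has made 59% of its change in bond order, and N3-N5 has made 57% of its change in bond order. For the bond leaving C8, C8-C9 has made 23% of its change in bond order. On average the three forming and breaking bonds stand at 46% of their change in bond order.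

On the position of the saddle point along the path: the blind forecast that the transition state would be central holds: this is a central transition state.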